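`FC(F)(F)[C:7]#[N+:9][O-:8].FC(F)(F)Oc1ccc([C:5]#[N:2])cc1>>FC(F)(F)Oc1ccc(-[c:5]2[o:8][n:9][c:7](C(F)(F)F)[n:2]2)cc1`

`[CH:7]#[N+:9][O-:8].FC(F)(F)Oc1ccc([C:5]#[N:2])cc1>>FC(F)(F)Oc1ccc(-[c:5]2[o:8][n:9][cH:7][n:2]2)cc1`

Read from left to right, both reactions drawn here are of one class: each is a 1,3-dipolar cycloaddition of a nitrile oxide to a cyano group.

The trifluoromethyl member and the hydrogen member share one partner, an aromatic nitrile: a benzene ring that carries the cyano group, with C5 triply bonded to N2, and a trifluoromethoxy group para to it. The other partner in each member is a nitrile oxide, a chain of three atoms in which C7 is triply bonded to N9 and N9 is singly bonded to O8, with a formal positive charge on N9 and a formal negative charge on O8. The bond changes as drawn are the same in both members. The two ends of the chain attach to the two atoms of the cyano group: C7-N2 forms and O8-C5 forms, and no drawn bond breaks. C7-N9 drops to a double bond, and so does N2-C5. The one group that is changed is the substituent on C7: a trifluoromethyl group in the trifluoromethyl member, a hydrogen atom in the hydrogen member. In each case it stands directly on a reacting atom, one that gains a bond. The products are oxadiazoles, each with a ring of five atoms running C5, O8, N9, C7, N2. C5 carries the aryl ring, and C7 keeps its substituent.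

A gap is called only where it is larger than 1.0 kcal/mol; one set of geometries, from the gas phase, serves both media; either member's barrier starts from the separated molecules; the numbers compared are electronic energies at B3LYP-D3(BJ)/def2-SVP. In the gas phase the barrier is 9.5 kcal/mol for the trifluoromethyl member and 11.8 kcal/mol for the hydrogen member, a gap of 2.3 kcal/mol with the trifluoromethyl member as the lower. For the trifluoromethyl member the barrier in a conductor-like polarizable continuum model of acetonitrile is 13.2 kcal/mol, for the hydrogen member it is 16.1 kcal/mol; the gap is 2.9 kcal/mol, and the lower barrier is the trifluoromethyl member's. Set against the gas phase, the conductor-like model of acetonitrile moves the trifluoromethyl member's barrier by +3.7 kcal/mol and the hydrogen member's by +4.3 kcal/mol: the gap (the hydrogen member's barrier less the trifluoromethyl member's) goes from +2.3 kcal/mol to +2.9 kcal/mol and so moves by 0.6 kcal/mol. Across 60 counted pairs of 45 reactions in this class, barriers move by 4.0 kcal/mol in the median, gaps by 0.2 kcal/mol, each taken without its sign; in eight of ten pairs the gap moves by 0.7 kcal/mol at most; where the gap is called in the gas phase, in 44 pairs, the order holds in the conductor-like model of acetonitrile in 38, turns in none and is too close to call in 6; this pair is one of those counted. Turning to a further pair of the class, carry the gap over from the gas phase to the conductor-like model of acetonitrile unchanged and allow 0.7 kcal/mol, which covers eight cases of ten; a barrier by itself moves by 4.0 kcal/mol in the median, at least twice as far as a gap (0.2 kcal/mol); the 0.7 kcal/mol comes from the spread of the gaps' moves and says nothing of the error of the continuum model. The gap of this pair moves by 0.6 kcal/mol, which lies within the 0.7 kcal/mol that covers eight cases of ten; the order of the two holds, with the trifluoromethyl member the lower in the gas phase as in the conductor-like model of acetonitrile.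

How often such an estimate holds was counted on some computed cases of the class; for further cases it may hold less often.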